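`O=c1o[cH:2][cH:1][cH:4][c:9]1F.CS[C:3]#[C:7]C>>CS[C:3]1=[C:7](C)[C@:9]2(F)C(=O)O[C@H:2]1[CH:1]=[CH:4]2`

`O=c1o[cH:2][cH:1][cH:4][c:9]1C(F)(F)F.CS[C:3]#[C:7]C>>CS[C:3]1=[C:7](C)[C@:9]2(C(F)(F)F)C(=O)O[C@H:2]1[CH:1]=[CH:4]2`

The two reactions drawn here belong to one class: read from left to right, each is a Diels-Alder reaction of a 2-pyrone with an alkyne.

Both the fluoro member and the trifluoromethyl member use the same alkyne and the same ring skeleton. The alkyne has a triple bond between C3 and C7, with a methylthio group on C3 and a methyl group on C7. The pyrone is a six-membered ring of five carbons and one oxygen, with a carbonyl carbon next to that oxygen. Around the ring, the ring oxygen is bonded to C2, then come C1 and C4, then C9, which closes back to the carbonyl carbon. The diene of the pyrone runs from C9 through C4 and C1 to C2, with double bonds drawn at C9-C4 and C1-C2. In both reactions two bonds form, C9-C7 and C2-C3, and no bond breaks. C9-C4 drops to a single bond, C1-C2 drops to a single bond, C4-C1 rises to a double bond, and C7-C3 drops to a double bond. The one group that is changed stands on C9, an atom that gains a new bond: the fluoro member has a fluorine atom there, the trifluoromethyl member a trifluoromethyl group. Each product is a bridged bicyclic lactone with C9 and C2 as bridgeheads. Three bridges link them: C7-C3, C4-C1 and the ester unit of the pyrone. C9 carries its group, the carbonyl carbon, C4 and C7.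

Gaps of 1.0 kcal/mol or less are left uncalled; the zero of both barriers is the separated molecules; one set of geometries, from B3LYP-D3(BJ)/def2-SVP, serves both levels; the kind of energy and the medium stay the same throughout: electronic energy, in the gas phase. The fluoro member's barrier stands at 25.4 kcal/mol and the trifluoromethyl member's at 28.6 kcal/mol at B3LYP/def2-SVP; the fluoro member's is the lower by 3.2 kcal/mol. At B3LYP-D3(BJ)/def2-SVP the calculation gives 14.7 kcal/mol for the fluoro member and 17.1 kcal/mol for the trifluoromethyl member; between the two lies a gap of 2.4 kcal/mol, the fluoro member being the lower. From B3LYP/def2-SVP to B3LYP-D3(BJ)/def2-SVP the fluoro member's barrier moves by -10.7 kcal/mol and the trifluoromethyl member's by -11.5 kcal/mol; the trifluoromethyl member's barrier less the fluoro member's makes a gap of +3.2 kcal/mol before the change and of +2.4 kcal/mol after, a move of 0.8 kcal/mol. Over 533 counted pairs, made of 315 reactions of this class, a gap moves by 0.9 kcal/mol in the median where a barrier moves by 9.3 kcal/mol (sizes alone), and by 2.0 kcal/mol or less in eight pairs of ten; among the 329 pairs with a called gap at B3LYP/def2-SVP the order is the same at B3LYP-D3(BJ)/def2-SVP for 238, the other way round for 6 and too close to call for 85; the count holds this pair too. Turning to a further pair of the class, the gap at B3LYP-D3(BJ)/def2-SVP is estimated as the gap at B3LYP/def2-SVP, plus or minus 2.0 kcal/mol in eight cases of ten; a single barrier is another matter: its median move, 9.3 kcal/mol, is at least twice the gap's, 0.9 kcal/mol; these numbers leave aside how near either level comes to the truth. With 0.8 kcal/mol, the move of this pair's gap lies within the 2.0 kcal/mol that eight of ten keep; the fluoro member has the lower barrier at B3LYP/def2-SVP and at B3LYP-D3(BJ)/def2-SVP alike: the order holds.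

How often such an estimate holds was counted on some computed cases of the class; for further cases it may hold less often.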